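The bonds that have to be made and broken stand in the labelled reaction `c1ccc([N+:3](=[CH2:2])[O-:7])cc1.C[C:8]#[CH:4]>>C[C:8]1=[CH:4][CH2:2][N:3](c2ccccc2)[O:7]1`. As drawn, from left to right, this step is a 1,3-dipolar cycloaddition of a nitrone to an alkyne. On the left are two molecules. The nitrone is `[CH2:2]=[N+:3]([O-:7])c1ccccc1`: its methylene carbon C2 is doubly bonded to N3, which carries the formal positive charge, the phenyl group and O7, and O7 carries the formal negative charge. The alkyne is `[CH:4]#[C:8]C`, with the triple bond C4-C8; C4 is the terminal carbon and bears one hydrogen, and C8 bears the methyl group. On the right stands one molecule, `C[C:8]1=[CH:4][CH2:2][N:3](c2ccccc2)[O:7]1`, a neutral ring of five atoms that runs O7, N3, C2, C4, C8 and back to O7. Two bonds form: C2-C4 joins the methylene end of the nitrone to the hydrogen-bearing alkyne carbon, and O7-C8 joins the nitrone oxygen to the methyl-bearing alkyne carbon. No pair of atoms bonded on the left comes apart on the right; what is gone is multiple bonding. C2-N3 drops to a single bond, and C4-C8, triple on the left, is a double bond in the ring. The formal charges on N3 and O7 are absent from the product. All energies are electronic energies in the gas phase; the two levels differ in how the energy is computed, not in the structures: the geometries are those of B3LYP-D3(BJ)/def2-SVP; each reaction energy is taken between the separate, relaxed molecules of the two sides. For this step the calculation gives a reaction energy of -55.5 kcal/mol at B3LYP-D3(BJ)/def2-SVP and of -47.6 kcal/mol at B3LYP-D3(BJ)/def2-TZVP, a shift of +7.9 kcal/mol. Within the class, over 416 counted steps, the shift has its median at +7.6 kcal/mol; +6.4 kcal/mol to +8.9 kcal/mol holds eight of ten; this step is among those counted and lies inside that span. On a further step of the class, the reaction energy at B3LYP-D3(BJ)/def2-TZVP is estimated as the one at B3LYP-D3(BJ)/def2-SVP plus 7.6 kcal/mol, usually to within 1.3 kcal/mol, as far as that span reaches from the median; it is the shift's spread that the margin measures: how near either level comes to the true value is another matter. Worked on this step, -55.5 kcal/mol plus 7.6 kcal/mol makes -47.9 kcal/mol; the value computed at B3LYP-D3(BJ)/def2-TZVP is -47.6 kcal/mol; the two values lie 0.3 kcal/mol apart, inside the margin.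

How often such an estimate holds was counted on some computed cases of the class; for further cases it may hold less often.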